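A: Start from what is drawn: `CC(=O)c1cc[c:6]([O:7]/[C:9](C)=[N:2]/C)cc1>>CC(=O)c1cc[c:6]([N:2](C)[C:9](C)=[O:7])cc1`. The ring carbon C6 carries O7, and an acetyl group stands para to it on the ring. O7 is bonded to C9, which carries a methyl group and a double bond to N2, and N2 carries a methyl group of its own.

B: Which bonds have to change?

A: C6-N2 forms and C6-O7 breaks. O7-C9 rises to a double bond, and C9-N2 drops to a single bond. As drawn, from left to right, this step is a Chapman rearrangement.

B: What would a forecaster expect for the climb, with the structures alone?

A: The forecaster pictured N2 as the nucleophile and O7 as the leaving group. It reasoned that the ring would have to accept charge at C6. It expected the acetyl group to take up that charge and ease the step. It judged that the tight arrangement and the disturbed ring should still stand against the step.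

B: And the energy change from end to end?

A: The forecaster argued that an amide should be worth more than an imidate. It expected the new carbon-oxygen double bond and the link between N2 and C9 to outweigh the carbon-nitrogen double bond and the aryl ether linkage. It thought the step should release energy on that account.

B: Now the calculation. How high is the saddle point?

A: The level is ωB97M-V/def2-TZVP//B3LYP-D3(BJ)/def2-SVP in the gas phase and the energies are given in electronic energy, unless something else is named; a barrier is counted from the reactant at its lowest located minimum. The step faces a barrier in electronic energy above the reactant at its lowest located minimum at ωB97M-V/def2-TZVP//B3LYP-D3(BJ)/def2-SVP in the gas phase that comes to 37.1 kcal/mol. The blind forecast of 36.0 kcal/mol for the barrier in electronic energy above the reactant at its lowest located minimum at ωB97M-V/def2-TZVP//B3LYP-D3(BJ)/def2-SVP in the gas phase came out 1.1 kcal/mol too low, which counts as a hit.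

B: What happens to that bare number as the kind of energy changes?

A: With zero-point energy the step has a barrier in electronic energy with zero-point energy above the reactant at its lowest located minimum at ωB97M-V/def2-TZVP//B3LYP-D3(BJ)/def2-SVP in the gas phase that comes to 35.7 kcal/mol. Enthalpy gives a barrier in enthalpy above the reactant at its lowest located minimum at ωB97M-V/def2-TZVP//B3LYP-D3(BJ)/def2-SVP in the gas phase that comes to 35.6 kcal/mol. The harmonic free energy gives a barrier in free energy (harmonic, 1 atm) above the reactant at its lowest located minimum at ωB97M-V/def2-TZVP//B3LYP-D3(BJ)/def2-SVP in the gas phase that comes to 36.5 kcal/mol. With the low modes treated after Grimme, the step has a barrier in free energy (low modes after Grimme, 1 atm) above the reactant at its lowest located minimum at ωB97M-V/def2-TZVP//B3LYP-D3(BJ)/def2-SVP in the gas phase that comes to 36.0 kcal/mol.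

B: And the standard state?

A: The standard state of a free energy for a dissolved species is the fixed concentration to which that free energy is referred. On that footing the harmonic treatment yields a barrier in free energy (harmonic, 1 M) above the reactant at its lowest located minimum at ωB97M-V/def2-TZVP//B3LYP-D3(BJ)/def2-SVP in the gas phase that comes to 36.5 kcal/mol. The Grimme treatment yields a barrier in free energy (low modes after Grimme, 1 M) above the reactant at its lowest located minimum at ωB97M-V/def2-TZVP//B3LYP-D3(BJ)/def2-SVP in the gas phase that comes to 36.0 kcal/mol.

B: From where else can the count start?

A: The minimum at the reactant end of the path is a second zero, and from there the step has a barrier in electronic energy above the minimum at the reactant end of the path at ωB97M-V/def2-TZVP//B3LYP-D3(BJ)/def2-SVP in the gas phase that comes to 37.1 kcal/mol.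

B: Where does the step lead?

A: The path closes with a reaction energy of -17.8 kcal/mol in electronic energy between the minima at the two ends of the path at ωB97M-V/def2-TZVP//B3LYP-D3(BJ)/def2-SVP in the gas phase. The geometry level shows a reaction energy of -19.0 kcal/mol in electronic energy between the minima at the two ends of the path at B3LYP-D3(BJ)/def2-SVP in the gas phase. The relaxed molecules show a reaction energy of -19.1 kcal/mol in electronic energy between the separate, relaxed molecules of the two sides at ωB97M-V/def2-TZVP//B3LYP-D3(BJ)/def2-SVP in the gas phase. The blind forecast of -17.0 kcal/mol for the reaction energy in electronic energy between the separate, relaxed molecules of the two sides at ωB97M-V/def2-TZVP//B3LYP-D3(BJ)/def2-SVP in the gas phase came out 2.1 kcal/mol too high.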